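Reading off the groups in `C[SiH:9](C)[CH2:7][C:3](c1cccc(Br)c1)=[O:2]>>C[SiH:9](C)[O:2][C:3](c1cccc(Br)c1)=[CH2:7]`: Si9 carries two methyl groups and one hydrogen, C7 beside it is a methylene carbon, and C3 beside that is a carbonyl carbon bearing a phenyl ring, with bromine meta to the point of attachment. As drawn, from left to right, this step is a 1,3-shift of a silyl group from carbon to oxygen.

Start with the reactant. It's an aryl ketone with a single methylene carbon between silicon and the carbonyl carbon, so the chain to keep in mind runs Si9, C7, C3, O2. Si9 has four substituents: its two methyl groups, its hydrogen and C7. C7 has two hydrogens, plus Si9 and C3. C3 has C7, the ring carbon and O2, with O2 joined through a double bond. O2 is terminal, and C3 is its only partner.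

Now the changes, all of them among those four atoms. Si9-C7 breaks. Si9-O2 forms. C3-O2 drops to a single bond. C7-C3 rises to a double bond. Worth noting for later what stays put: both methyl groups and the hydrogen remain on Si9, the two hydrogens remain on C7, the aryl group remains on C3, and the bromine remains on its ring carbon.

The product is a silyl enol ether. New in it: O2 bridges Si9 and C3, silicon keeps four substituents with O2 in the place of C7, and C7 is now a methylene end doubly bonded to C3. Reactant and product are isomers, both neutral as drawn.

On geometries from B3LYP-D3(BJ)/def2-SVP throughout: electronic energies in the gas phase, with barriers from the reactant at its lowest located minimum. 32.8 kcal/mol at B3LYP-D3(BJ)/def2-SVP, 29.6 kcal/mol at ωB97M-V/def2-TZVP: this step's barrier moves by -3.2 kcal/mol between the two. The 83 steps of its class computed alike show -3.5 kcal/mol in the median for that change, eight of ten between -4.1 kcal/mol and -2.8 kcal/mol: this step lies inside that span. What to allow for on a next step of this class computed alike: 0.7 kcal/mol around the barrier at B3LYP-D3(BJ)/def2-SVP with the class's median added, as in eight of ten or more of these steps. On this step itself 32.8 kcal/mol with the median added gives 29.3 kcal/mol, 0.3 kcal/mol from the 29.6 kcal/mol at ωB97M-V/def2-TZVP: within that allowance; taken as it is, the barrier at B3LYP-D3(BJ)/def2-SVP misses that at ωB97M-V/def2-TZVP by 3.2 kcal/mol; this step is one of the 83 steps counted.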